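Start with the three-membered ring of the reactant, and with what sits on and next to its reacting atoms: `C[O:1][C@@H:5]1[C@H](CO)[CH2:3]1>>C[O+:1]=[C-:5][C@H](CO)[CH3:3]`. By its class are meant the steps of two public data sets, computed anew, that share its pattern of bonds formed, broken and changed in order between the same elements. What do you find on C5? You find the oxygen O1, which carries a methyl group and makes this a methoxy group, then the hydrogen H5, and two ring bonds. One of those ring bonds runs to C3, a methylene carbon with two hydrogens of its own. The other runs to the third ring carbon, which bears one hydrogen and a hydroxymethyl group. Which bonds have to change? Follow H5 across the arrow: it stands on C5 in the reactant and on C3 in the product, so the C5-H5 bond breaks and the C3-H5 bond forms. The ring bond C5-C3 breaks in the same step, and O1-C5 rises to a double bond. What is new in the product? You now have an open chain in place of the ring. C3 has become a methyl group on the former third ring carbon. C5 bears no hydrogen, and it has its double bond to O1 and a single bond to that same carbon, with a formal negative charge on C5 and a formal positive charge on O1. The hydroxymethyl group and the methyl group on O1 take part in no bond change as drawn. At the saddle point three of the four named atoms form a ring, and a bond that changes lies outside it. Electronic energies in the gas phase, barriers from the minimum at the reactant end of the path; both levels on geometries from B3LYP-D3(BJ)/def2-SVP. Between B3LYP/def2-SVP and B3LYP-D3(BJ)/def2-SVP this step's barrier moves by +0.1 kcal/mol: from 60.2 kcal/mol to 60.3 kcal/mol. Eight of ten of the 223 steps of its class computed alike show a move between -0.6 kcal/mol and +0.2 kcal/mol, with a median of -0.3 kcal/mol: this step lies inside that span. A small median move, -0.3 kcal/mol: what counts on a next step of this class computed alike is the allowance, 0.5 kcal/mol around the barrier at B3LYP/def2-SVP with the median added: it held in eight of ten or more of these steps. On this step itself 60.2 kcal/mol with the median added gives 59.9 kcal/mol, 0.4 kcal/mol from the 60.3 kcal/mol at B3LYP-D3(BJ)/def2-SVP: within that allowance; with nothing added the two barriers lie 0.1 kcal/mol apart; this step is one of the 223 steps counted.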